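`C[C:1](=[O:4])[N:9](c1cccnc1)[Si:2](C)(C)C`

Nitrogen N9 of the starting material carries three groups: the carbonyl carbon C1, a pyridine ring and a trimethylsilyl group, attached through Si2. Next door, C1 bears a methyl group and a double bond to O4. O4 therefore stands two bonds away from N9, and it is bonded to nothing but C1.

The reaction as drawn is `C[C:1](=[O:4])[N:9](c1cccnc1)[Si:2](C)(C)C>>C/[C:1]([O:4][Si:2](C)(C)C)=[N:9]\c1cccnc1`.

The step drawn here, read from left to right, is a 1,3-shift of a silyl group from nitrogen to oxygen.

Which bonds must change can be read from the two structures. Si2-O4 forms and Si2-N9 breaks. Along with these, N9-C1 rises to a double bond and C1-O4 drops to a single bond.

What should happen on the way? The forecaster reasoned that silicon would accept a fifth ligand. It expected O4 to begin coordinating to Si2 while Si2-N9 was still intact. Si2-O4 would thus change before Si2-N9. The forecaster pictured Si2 sitting between O4 and N9 with both bonds partly made. That transition state should be central. The forecaster expected one concerted passage with no intermediate. It reasoned that the new silicon-oxygen bond would offset the lost silicon-nitrogen bond. It judged the barrier from that balance.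

Unless something else is named, an energy here is an electronic energy at B3LYP-D3(BJ)/def2-SVP in the gas phase, and a barrier is counted from the minimum at the reactant end of the path. The bond orders are of Wiberg's kind, in the IAO basis.

The atoms to watch on the way up are Si2, O4 and N9. In the calculation, at 24% of the stretch of the path in which the bonds change the electronic energy at B3LYP-D3(BJ)/def2-SVP in the gas phase is 14.4 kcal/mol above the minimum at the reactant end of the path, with Si2-O4 at 2.24 Å (bond order 0.21), Si2-N9 at 1.95 Å (0.60).

Where does the transition state lie? The transition state lies at 43% of the stretch of the path in which the bonds change. The blind forecast that the transition state would be central holds: the two forming and breaking bonds have made 49% of their change in bond order at the transition state, on average: by that measure (under 40% early, over 60% late) it is central; where it lies on the way, in per cent of the stretch, is another measure.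

Do Si2-O4 and Si2-N9 change together or one after the other? The blind forecast that Si2-O4 would change before Si2-N9 along the path has the numbers leaning its way: they put Si2-O4 ahead, though not by enough on every measure for a firm call. Si2-O4 reaches half of its change at 39% of the stretch of the path in which the bonds change, and Si2-N9 reaches half of its change at 47% of that stretch. For the course of the whole passage, the blind forecast that the path would run in one stage holds: along the path the bonds change in one stage.

How high is the barrier? The calculation gives a barrier of 15.7 kcal/mol in electronic energy above the minimum at the reactant end of the path at ωB97M-V/def2-TZVP//B3LYP-D3(BJ)/def2-SVP in the gas phase. Beside it stands a barrier of 17.3 kcal/mol in electronic energy above the minimum at the reactant end of the path at B3LYP-D3(BJ)/def2-SVP in the gas phase. The blind forecast of 25.0 kcal/mol for the barrier in electronic energy above the minimum at the reactant end of the path at B3LYP-D3(BJ)/def2-SVP in the gas phase came out 7.7 kcal/mol too high.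

On the far side of the saddle point, the bonds to read are again Si2-O4 and Si2-N9. Along the computed path, at 50% of the stretch of the path in which the bonds change the electronic energy at B3LYP-D3(BJ)/def2-SVP in the gas phase is 16.8 kcal/mol above the minimum at the reactant end of the path, with Si2-O4 at 1.93 Å (bond order 0.46), Si2-N9 at 2.15 Å (0.36).

At 50% of that stretch the path is not yet at its end: the energy there lies 15.0 kcal/mol above the minimum at the product end of the path. The step carries a reaction energy of 1.8 kcal/mol in electronic energy between the minima at the two ends of the path at B3LYP-D3(BJ)/def2-SVP in the gas phase.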